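Which molecules stand on the two sides of this step, and which bonds between named atoms differ from one side to the other? The step as drawn is `C[C:3]([CH3:5])=[C:1](C)[N-:2][N+:4]#[C:10]c1cccc(F)c1>>C[C:3](=[CH2:5])/[C:1](C)=[N:2]\[N:4]=[CH:10]\c1cccc(F)c1`. On the left, C5 is a methyl carbon that carries H5 and is bonded to C3. C3 also bears a second methyl group and is double-bonded to C1, which bears another methyl group and N2. N2 has the formal negative charge and is bonded to N4, which has the formal positive charge. N4 is triple-bonded to C10, and C10 carries a phenyl ring with a fluorine meta to C10 and has no hydrogen of its own.

The step drawn here, read from left to right, is a [1,6] shift of hydrogen from a methyl group, cis to the dipole on the far carbon of the vinyl group, to the nitrile carbon of an N-vinyl nitrile imine, giving an azine. This shift is one of two rival steps of this nitrile imine, and this calculation does not show it to beat the other, ring closure to a 4H-pyrazole.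

The nitrile imine on the left is `C[C:3]([CH3:5])=[C:1](C)[N-:2][N+:4]#[C:10]c1cccc(F)c1`, with its two formal charges on adjacent nitrogens, and the azine on the right is `[CH2:5]=[C:3](C)/[C:1](C)=[N:2]\[N:4]=[CH:10]\c1cccc(F)c1`, with none. One bond is new on the product side, H5-C10, and one is gone, H5-C5: H5 passes from C5 to C10. C5 ends as a methylene end, and C5-C3 rises to a double bond. C3-C1 drops to a single bond. C1-N2 rises to a double bond. The triple bond N4-C10 of the nitrile imine is a double bond in the azine. In the azine, C10 bears the former H5 beside the fluorinated phenyl ring, and C1 bears its methyl group and the alkene carbon C3.

By reaction energy is meant the difference between the reactant and the product, each at its lowest located minimum; electronic energies in the gas phase are used throughout; the geometries come from B3LYP-D3(BJ)/def2-SVP and stay the same at both levels. This step's reaction energy reads -21.6 kcal/mol at B3LYP-D3(BJ)/def2-SVP and -30.0 kcal/mol at ωB97M-V/def2-TZVP; the shift is -8.4 kcal/mol. In this class, with 99 steps counted, the median shift is -7.2 kcal/mol, with eight of ten between -8.6 kcal/mol and -5.9 kcal/mol; among those counted, this step lies inside that span. For a further step in this class, the estimate of the reaction energy at ωB97M-V/def2-TZVP is the value at B3LYP-D3(BJ)/def2-SVP less 7.2 kcal/mol; 1.4 kcal/mol is the margin, as far as that span reaches from the median; the margin is on the shift between the two levels alone, not on how accurate either level is. Applied to this step, the rule turns -21.6 kcal/mol into -28.8 kcal/mol (less 7.2 kcal/mol), against -30.0 kcal/mol at ωB97M-V/def2-TZVP, a gap of 1.2 kcal/mol, inside the margin; if the 7.2 kcal/mol is left out, the gap comes to 8.4 kcal/mol.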